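Which bonds have to be made and broken in `C[Si](C)(C)O[C:3]([C:5](C)=[O:2])=[C:6](C)[CH3:8]>>C[Si](C)(C)O/[C:3](=[C:5](\C)[OH:2])[C:6](C)=[CH2:8]`, and what does the barrier of this step come to?

The bond to make is H8-O2, and the bond to break is H8-C8.

As drawn, from left to right, this step is a [1,5] sigmatropic shift of hydrogen from a methyl group, cis to the carbonyl group, to the oxygen of an enone or enal, giving a dienol.

Start with the reactant. It is an open-chain ketone: C5 carries a methyl group and the carbonyl oxygen O2, and its remaining bond runs to C3. C3 bears a trimethylsilyloxy group, attached through its oxygen, and stands in a double bond to C6. C6 carries two methyl groups, and the carbon of one of them is C8, which holds H8 among its three hydrogens. O2, C5, C3, C6 and C8 form a chain in that sequence, with H8 on C8 at one end and O2, bearing no hydrogen, at the other.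

In the product, C8-C6 rises to a double bond, and C8 is now a methylene end with two hydrogens. C3-C5 rises to a double bond as well. C6-C3 drops to a single bond. C5-O2 drops to a single bond, and O2 now bears the former H8 as a hydroxyl group on C5.

The class here is one where one molecule passes through the saddle point; the barriers stand above the reactant at its lowest located minimum, and B3LYP-D3(BJ)/def2-SVP, gas phase, supplied energies, geometries and harmonic frequencies.

The energy that vibrations keep at absolute zero, the zero-point energy, differs between starting point and saddle point: that difference is added to the electronic barrier.

This step's barrier goes from 28.3 kcal/mol in electronic energy to 25.4 kcal/mol with zero-point energy: by -2.9 kcal/mol.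

225 steps counted for the class: a median correction of -2.6 kcal/mol, four in five between -2.8 kcal/mol and -2.5 kcal/mol; this step's correction lies under that range.

For a further step of the class: its electronic barrier less 2.6 kcal/mol, margin 0.2 kcal/mol: enough in at least four of five counted steps.

Applied here the rule yields 25.7 kcal/mol, the calculation 25.4 kcal/mol; that leaves 0.3 kcal/mol, which is outside the margin.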